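Which bonds have to be made and broken here? Read them off the reaction: `C[C:8](C)=[CH:3][N:2](N)[CH:5]=O>>C[C:8](C)([CH:5]=O)/[CH:3]=[N:2]\N`. C8-C5 forms and N2-C5 breaks. By its class are meant the steps of two public data sets, computed anew, that share its pattern of bonds formed, broken and changed in order between the same elements.

What is the reactant? Start at N2, a nitrogen with three single bonds as drawn: one to C3, one to the formyl carbon C5 and one to an amino group. C3 carries one hydrogen and a double bond to C8, and C8 carries two methyl groups. You are looking at an alkene with a nitrogen on one end and two methyl groups on the other, and that nitrogen bears both a formyl group and an amino group.

What has to happen to the formyl group? It leaves N2 and ends up on C8, the other end of the alkene, with C3 lying between the old attachment point and the new one. Does anything change inside that group? As drawn, C5 keeps its hydrogen and its double bond to oxygen through the step.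

How many atoms take part? Four: C5, N2, C3 and C8. At the saddle point the reacting atoms form a ring of four atoms. The methyl groups stay on C8 and the amino group stays on N2 as drawn.

And the product? N2-C3 rises to a double bond and C8-C3 drops to a single bond, so the new molecule is a hydrazone of an aldehyde. C8 now bears four carbons: two methyl groups, the formyl carbon C5 and C3. C3 keeps its hydrogen, and N2 bears the amino group.

Counted from the minimum at the reactant end of the path: electronic energies, gas phase, geometries from B3LYP-D3(BJ)/def2-SVP throughout. 71.1 kcal/mol at B3LYP/def2-SVP, 69.2 kcal/mol at B3LYP-D3(BJ)/def2-SVP: this step's barrier moves by -1.9 kcal/mol between the two. In its class, 196 steps computed alike, the same change comes to -0.1 kcal/mol in the median and to between -1.3 kcal/mol and +0.7 kcal/mol in eight of ten: this step lies under the lower end of that span. A small median move, -0.1 kcal/mol: what counts on a next step of this class computed alike is the allowance, 1.2 kcal/mol around the barrier at B3LYP/def2-SVP with the median added: it held in eight of ten or more of these steps. For this step the sum did not come within the allowance: 71.0 kcal/mol, 1.8 kcal/mol from its barrier at B3LYP-D3(BJ)/def2-SVP; without the median added the miss is 1.9 kcal/mol; this step is one of the 196 steps counted.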